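The bonds to make and break in `Fc1cccc([C:1]#[N+:6][CH-:4]/[CH:5]=[CH:2]\[CH3:10])c1>>Fc1cccc(/[CH:1]=[N:6]/[CH:4]=[CH:5]\[CH:2]=[CH2:10])c1` are H10-C1, which forms, and H10-C10, which breaks. As drawn, from left to right, this step is a [1,6] shift of hydrogen from a methyl group, cis to the dipole on the far carbon of the vinyl group, to the nitrile carbon of a C-vinyl nitrile ylide, giving a 2-azatriene. The reactant `[CH3:10]/[CH:2]=[CH:5]\[CH-:4][N+:6]#[C:1]c1cccc(F)c1` is a nitrile ylide, overall neutral, with a formal positive charge on N6 and a formal negative charge on C4. C1 is the nitrile carbon: it has a triple bond to N6 and carries a meta-fluorophenyl ring. From N6 the chain runs to C4, which bears one hydrogen, and on to C5, which has a double bond to C2. C2 carries the methyl carbon C10, and H10 is one of the three hydrogens on C10. As drawn, C2-C5 drops to a single bond, while C10-C2 and C5-C4 each rise to a double bond. In the product `[CH2:10]=[CH:2]/[CH:5]=[CH:4]\[N:6]=[CH:1]\c1cccc(F)c1`, the formal charges are gone, C1 bears the former H10 and has a double bond to N6, and C10 is a methylene end. Geometries from B3LYP-D3(BJ)/def2-SVP; on them electronic energies in the gas phase, barriers from the reactant at its lowest located minimum. From B3LYP/def2-SVP to B3LYP-D3(BJ)/def2-SVP this step's barrier goes from 14.5 kcal/mol to 11.8 kcal/mol: by -2.7 kcal/mol. In its class 166 steps are computed alike, median move -1.9 kcal/mol; eight of ten moves range from -3.2 kcal/mol to -0.7 kcal/mol: this step lies inside that span. Add the class's median to a barrier at B3LYP/def2-SVP: in eight of ten or more of these steps the sum lay within 1.3 kcal/mol of the barrier at B3LYP-D3(BJ)/def2-SVP; on a next step of the class allow for as much. Left as it stands, this step's 14.5 kcal/mol at B3LYP/def2-SVP lies 2.7 kcal/mol from its barrier at B3LYP-D3(BJ)/def2-SVP; the sum comes to 12.6 kcal/mol with the median, 0.8 kcal/mol away: within the allowance. The 166 steps counted do not include this step.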